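Exam question: for the reaction `CCCC(C)(C)[C:8]#[CH:5].C[B:3](Cl)[Cl:9]>>CCCC(C)(C)/[C:8](=[CH:5]/[Cl:9])[B:3](C)Cl`, name the bonds that change, then follow the path from the reactant end to the product end, giving the position of the transition state, the height of the barrier and the order in which the bonds change.

Answer. At the reactant end of the path stand two molecules. One is `CCCC(C)(C)[C:8]#[CH:5]`, a terminal alkyne: C5 carries a hydrogen, and C8 is joined to a quaternary carbon that bears two methyl groups and a propyl chain. The other is `C[B:3](Cl)[Cl:9]`: B3 carries a methyl group and two chlorine atoms, one of which is Cl9. As drawn, from left to right, this step is a haloboration of an alkyne, boron and the halogen adding to one side over four centres.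

The drawn product `CCCC(C)(C)/[C:8](=[CH:5]/[Cl:9])[B:3](C)Cl` tells which bonds must change. Comparing the two sides of the arrow, C8 has gained B3 and C5 has gained Cl9, while B3 keeps its methyl group and its other chlorine. Two bonds form, C8-B3 and C5-Cl9, and one breaks, B3-Cl9. The atoms C8 and C5 are joined by a triple bond on the left of the arrow and by a double bond on the right. C5 keeps its hydrogen, and C8 keeps its alkyl group. The four centres of the drawing are therefore B3, Cl9, C5 and C8.

What follows is electronic energy at B3LYP-D3(BJ)/def2-SVP in the gas phase, with each barrier counted from the complex of the two partners, wherever nothing else is named. The bond orders are of Wiberg's kind, in the IAO basis and the charges are IAO charges.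

The atoms to watch on the path are B3, C8, Cl9 and C5: 24% of the way along the stretch of the path in which the bonds change, the electronic energy at B3LYP-D3(BJ)/def2-SVP in the gas phase lies 17.4 kcal/mol above the complex of the two partners; C8-B3 measures 2.09 Å (bond order 0.29), C5-Cl9 measures 2.69 Å (0.02), B3-Cl9 measures 1.84 Å (0.98).

Where does the transition state lie? 45% of the stretch of the path in which the bonds change lies before the transition state. The three forming and breaking bonds have made 42% of their change in bond order at the transition state, on average: by that measure (under 40% early, over 60% late) it is central; where it lies on the way, in per cent of the stretch, is another measure.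

How high is the barrier? The calculation gives a 21.8 kcal/mol barrier in electronic energy above the complex of the two partners at B3LYP-D3(BJ)/def2-SVP in the gas phase. The second figure for the same geometry is a 23.6 kcal/mol barrier in electronic energy above the complex of the two partners at ωB97M-V/def2-TZVP//B3LYP-D3(BJ)/def2-SVP in the gas phase.

Which of the two new bonds, C8-B3 or C5-Cl9, has come further at the transition state? C8-B3 is further along than C5-Cl9 at the transition state.

Do the bonds change together or one after the other? Along the path C5-Cl9 lags behind C8-B3, and along the path C5-Cl9 and B3-Cl9 change together.

How far along the path does each bond reach the middle of its change? C8-B3 has made half of its change by 37% of the stretch of the path in which the bonds change, C5-Cl9 has made half of its change by 56% of that stretch, and B3-Cl9 has made half of its change by 57% of that stretch.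

The path has a single stage.

Look now at B3, Cl9 and C5: 98% of the way along the stretch of the path in which the bonds change, the electronic energy at B3LYP-D3(BJ)/def2-SVP in the gas phase lies 2.6 kcal/mol below the complex of the two partners; C8-B3 measures 1.57 Å (bond order 0.94), C5-Cl9 measures 1.80 Å (0.97), B3-Cl9 measures 2.59 Å (0.16).

The point at 98% of that stretch is not the path's end: its energy stands 5.4 kcal/mol above the minimum at the product end of the path. The calculation finds a reaction energy of -8.0 kcal/mol in electronic energy between the minima at the two ends of the path at B3LYP-D3(BJ)/def2-SVP in the gas phase.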